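`C#[C:3][C:9](=O)/[C:1](C)=[CH:2]\N`

What does a methyl group on C1, in place of hydrogen, do to a step in which an ethynyl group changes its carbon neighbour? The methyl member is `C#[C:3][C:9](=O)/[C:1](C)=[CH:2]\N>>C#[C:3][C@@H:2](N)[C:1](C)=[C:9]=O`, and the hydrogen member is `C#[C:3][C:9](=O)/[CH:1]=[CH:2]\N>>C#[C:3][CH:2](N)[CH:1]=[C:9]=O`. In each reactant C3, the inner carbon of the ethynyl group, is bonded to the carbonyl carbon C9. C9 is bonded to C1, and C1 is doubly bonded to C2, the carbon that bears the amino group. In each product C3 is bonded to C2. Between the two drawings C2-C3 forms and C9-C3 breaks. In addition C9-C1 rises to a double bond and C1-C2 drops to a single bond, and the product holds a ketene unit at C9. The reacting atoms C1, C2, C3 and C9 form a ring of four atoms at the transition state.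

The varied group sits on C1. This atom is a member of the four-atom ring and lies between C9 and C2. It takes no part in the forming or the breaking bond, but both bonds whose order changes include it. Three questions are open. How high is the barrier in each member? How is charge spread over C3 and C9 at each saddle point? How does the energy of each product side stand against its reactant?

On conventions, the level is B3LYP-D3/TZVP in the gas phase and the energies are given in electronic energy, unless something else is named; a barrier is counted from the reactant as the data set optimised it on its own. The energies are the RGD1 data set's own, at B3LYP-D3/TZVP; the set assigned each saddle point to its reaction with a trained classifier and reports no path followed from any of them at a DFT level; bond orders and charges are ours, at B3LYP-D3(BJ)/def2-SVP on the data set's geometries. For the barrier the calculation gives a clear answer: going from the hydrogen member to the methyl member lowers the barrier in electronic energy at B3LYP-D3/TZVP in the gas phase (above the reactant as the data set optimised it on its own) by 1.9 kcal/mol, from 63.7 kcal/mol to 61.8 kcal/mol.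

The saddle points are described next, and by bond order is meant the Wiberg bond order in the IAO basis, by charge the IAO charge, at B3LYP-D3(BJ)/def2-SVP on the data set's geometries. On its position between the two sides, the transition state is central in both members. The group that shifts is attached through C3, the atom common to C2-C3 and C9-C3. For this atom the calculation gives that the charge on C3 at the transition state of the hydrogen member, -0.17 e, is more negative than that at the transition state of the methyl member, -0.14 e. The carbon that gives up the ethynyl group is C9, the direct neighbour of the varied position. For it the calculation gives that the charge on C9 at the transition state of the methyl member, 0.34 e, is more negative than that at the transition state of the hydrogen member, 0.37 e. For the remaining descriptors of the saddle point, the two members are about the same in the mean share of their change in bond order that the two forming and breaking bonds have made, the charge on C2 and the synchronicity, all at the transition state. The last question concerns the two sides of the step, and the calculation gives that the reaction energy in electronic energy at B3LYP-D3/TZVP in the gas phase (between the molecules of the two sides, each as the data set optimised it on its own) for the hydrogen member, 22.1 kcal/mol, and that for the methyl member, 21.3 kcal/mol, are about the same.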